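Groups first. `CC(=O)/[CH:8]=[CH:1]/[CH:4]=[CH2:5]` carries an acetyl group on C8, one end of the conjugated four-carbon chain C8, C1, C4, C5. The other end of that chain, C5, is a plain methylene end. In `N#Cc1cccc([CH:6]=[O:9])c1` the aldehyde carbon C6 is bonded to a benzene ring with a cyano group in the meta position, and O9 is the aldehyde oxygen. The drawn product is `CC(=O)[C@@H:8]1[CH:1]=[CH:4][CH2:5][O:9][C@@H:6]1c1cccc(C#N)c1`, with a six-membered ring of C8, C1, C4, C5, O9 and C6. The acetyl group stays on C8 and the cyano-bearing ring stays on C6.

As drawn, from left to right, this step is a hetero-Diels-Alder reaction of a diene with a heterodienophile.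

Two bonds form: C8-C6 and C5-O9. C6-O9, C8-C1 and C4-C5 each drop to a single bond, and C1-C4 rises to a double bond.

The structures come from B3LYP-D3(BJ)/def2-SVP in gas phase: the saddle point and the minima on both sides were optimised there, and every other level in these notes is a single point on those structures. At the saddle point the reacting atoms form a ring of six atoms, and the shape is endo, with the acetyl carbonyl group s-cis to the reacting C8-C1 double bond.

Open for me: how high is the barrier at the geometry's own level, what does each other level give for it, what are the reaction energies, and how far does each barrier lie from the first one?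

Unless something else is named, an energy here is an electronic energy at B3LYP-D3(BJ)/def2-SVP in the gas phase and a barrier is counted from the separated molecules. For this step the calculation gives a 16.8 kcal/mol barrier at B3LYP-D3(BJ)/def2-SVP in the gas phase, in electronic energy, above the separated molecules. The single points open with a 28.8 kcal/mol barrier at B3LYP/6-31G(d)//B3LYP-D3(BJ)/def2-SVP in the gas phase, in electronic energy, above the separated molecules. Next comes a 29.1 kcal/mol barrier at B3LYP/def2-SVP//B3LYP-D3(BJ)/def2-SVP in the gas phase, in electronic energy, above the separated molecules. Then there is a 20.8 kcal/mol barrier at B3LYP-D3(BJ)/def2-TZVP//B3LYP-D3(BJ)/def2-SVP in the gas phase, in electronic energy, above the separated molecules. Two other functionals remain: the first shows a 14.6 kcal/mol barrier at PBE0-D3(BJ)/def2-SVP//B3LYP-D3(BJ)/def2-SVP in the gas phase, in electronic energy, above the separated molecules. The second shows a 20.5 kcal/mol barrier at ωB97X-D/def2-SVP//B3LYP-D3(BJ)/def2-SVP in the gas phase, in electronic energy, above the separated molecules.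

Now the reaction energies, in the same order. The geometry's own level has a -19.9 kcal/mol reaction energy at B3LYP-D3(BJ)/def2-SVP in the gas phase, in electronic energy, between the separate, relaxed molecules of the two sides. The next two single points give a -8.4 kcal/mol reaction energy at B3LYP/6-31G(d)//B3LYP-D3(BJ)/def2-SVP in the gas phase, in electronic energy, between the separate, relaxed molecules of the two sides, and then a -9.4 kcal/mol reaction energy at B3LYP/def2-SVP//B3LYP-D3(BJ)/def2-SVP in the gas phase, in electronic energy, between the separate, relaxed molecules of the two sides. After those stands a -12.7 kcal/mol reaction energy at B3LYP-D3(BJ)/def2-TZVP//B3LYP-D3(BJ)/def2-SVP in the gas phase, in electronic energy, between the separate, relaxed molecules of the two sides. The two other functionals show a -28.8 kcal/mol reaction energy at PBE0-D3(BJ)/def2-SVP//B3LYP-D3(BJ)/def2-SVP in the gas phase, in electronic energy, between the separate, relaxed molecules of the two sides and a -26.7 kcal/mol reaction energy at ωB97X-D/def2-SVP//B3LYP-D3(BJ)/def2-SVP in the gas phase, in electronic energy, between the separate, relaxed molecules of the two sides.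

How far does each level lie from the geometry's own barrier? Taking the levels in the same order again, going from B3LYP-D3(BJ)/def2-SVP to B3LYP/6-31G(d)//B3LYP-D3(BJ)/def2-SVP, in electronic energy in the gas phase, raises the barrier, counted from the separated molecules, by 12.0 kcal/mol. Next the dispersion term: at B3LYP-D3(BJ)/def2-SVP, in electronic energy, the D3(BJ) dispersion term lowers the barrier, counted from the separated molecules, by 12.3 kcal/mol. For the other basis set, going from B3LYP-D3(BJ)/def2-SVP to B3LYP-D3(BJ)/def2-TZVP//B3LYP-D3(BJ)/def2-SVP, in electronic energy in the gas phase, raises the barrier, counted from the separated molecules, by 4.0 kcal/mol. With the next functional, going from B3LYP-D3(BJ)/def2-SVP to PBE0-D3(BJ)/def2-SVP//B3LYP-D3(BJ)/def2-SVP, in electronic energy in the gas phase, lowers the barrier, counted from the separated molecules, by 2.2 kcal/mol. And for the remaining one, going from B3LYP-D3(BJ)/def2-SVP to ωB97X-D/def2-SVP//B3LYP-D3(BJ)/def2-SVP, in electronic energy in the gas phase, raises the barrier, counted from the separated molecules, by 3.7 kcal/mol. Outside that comparison, ωB97M-V/def2-TZVP, which benchmarks usually find more accurate, gives this step a barrier of 22.3 kcal/mol and a reaction energy of -22.4 kcal/mol on the same geometries.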